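What must be known at the outset is what the reaction asks of the atoms. The fluoro member shows it as drawn: `F[C:2]([CH:4]=[CH2:7])=[CH2:5].FC[CH:1]=[O:9]>>FC[C@H:1]1[CH2:7][CH:4]=[C:2](F)[CH2:5][O:9]1`. Two bonds have to be made: C7-C1 forms, and C5-O9 forms. The drawing marks no bond as broken outright. Instead, C1-O9 drops to a single bond, C7-C4 drops to a single bond, C2-C5 drops to a single bond, and C4-C2 rises to a double bond. In each of the four members the reacting atoms form a ring of six atoms at the transition state.

What, then, differs from member to member? The diene `[CH2:7]=[CH:4][C:2](=[CH2:5])F` stays the same throughout, with its fluorine on C2. The change lies in the aldehyde. C1 carries a methylene, and the varied group stands on that methylene, one carbon away from the reacting atoms. The fluoro member has a single atom there, in `O=CCF`. The other three have a ring there: the pentafluorophenyl member in `O=CCc1c(F)c(F)c(F)c(F)c1F`, the 3-pyridyl member in `O=CCc1cccnc1` and the 2-furyl member in `O=CCc1ccco1`. Of these rings, the pentafluorophenyl and 3-pyridyl rings are six-membered and the 2-furyl ring is five-membered. The 3-pyridyl ring holds a nitrogen and the 2-furyl ring an oxygen.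

Two things are open. How high is the barrier in each member? And which other quantity changes from one member to the next along with it?

A height means nothing until its terms are stated: unless something else is named, barriers are counted from the separated molecules and given in electronic energy, in the gas phase, at ωB97M-V/def2-TZVP//B3LYP-D3(BJ)/def2-SVP. Start with a single atom against a ring on the methylene: the barrier in electronic energy above the separated molecules at ωB97M-V/def2-TZVP//B3LYP-D3(BJ)/def2-SVP in the gas phase for the fluoro member, 25.9 kcal/mol, is lower than that for the pentafluorophenyl member, 27.0 kcal/mol. The 3-pyridyl aldehyde comes out with a 27.7 kcal/mol barrier in electronic energy above the separated molecules at ωB97M-V/def2-TZVP//B3LYP-D3(BJ)/def2-SVP in the gas phase for the 3-pyridyl member. The 2-furyl aldehyde has a 26.7 kcal/mol barrier in electronic energy above the separated molecules at ωB97M-V/def2-TZVP//B3LYP-D3(BJ)/def2-SVP in the gas phase for the 2-furyl member. Over the four, the calculation finds a range of 1.8 kcal/mol between the lowest and the highest value of the barrier in electronic energy above the separated molecules at ωB97M-V/def2-TZVP//B3LYP-D3(BJ)/def2-SVP in the gas phase in the series.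

What can be set beside those heights? Take the reaction energy, one member at a time. For the fluoro aldehyde the calculation has a reaction energy of -28.4 kcal/mol in electronic energy between the separate, relaxed molecules of the two sides at ωB97M-V/def2-TZVP//B3LYP-D3(BJ)/def2-SVP in the gas phase for the fluoro member. The 2-furyl aldehyde stands at a reaction energy of -28.2 kcal/mol in electronic energy between the separate, relaxed molecules of the two sides at ωB97M-V/def2-TZVP//B3LYP-D3(BJ)/def2-SVP in the gas phase for the 2-furyl member. The 3-pyridyl aldehyde comes to a reaction energy of -27.6 kcal/mol in electronic energy between the separate, relaxed molecules of the two sides at ωB97M-V/def2-TZVP//B3LYP-D3(BJ)/def2-SVP in the gas phase for the 3-pyridyl member. The pentafluorophenyl aldehyde has a reaction energy of -27.0 kcal/mol in electronic energy between the separate, relaxed molecules of the two sides at ωB97M-V/def2-TZVP//B3LYP-D3(BJ)/def2-SVP in the gas phase for the pentafluorophenyl member.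

Next comes the geometry of the saddle point, and any talk of bond progress or charge needs its own terms: bond orders are Wiberg bond orders in the IAO basis and charges are IAO charges, at B3LYP-D3(BJ)/def2-SVP. How far apart do the atoms of the two new bonds still stand? The optimised structures have lengths of 1.99 Å for C7-C1 and 2.08 Å for C5-O9 at the transition state of the fluoro member and lengths of 1.99 Å for C7-C1 and 2.06 Å for C5-O9 at the transition state of the pentafluorophenyl member. Two further structures have lengths of 2.01 Å for C7-C1 and 2.04 Å for C5-O9 at the transition state of the 3-pyridyl member and lengths of 1.99 Å for C7-C1 and 2.06 Å for C5-O9 at the transition state of the 2-furyl member. Where on the path does the saddle point stand? The transition state is central in all four members. One member has a particular fact to add on its two bonds: at the transition state of the pentafluorophenyl member, C5-O9 is less advanced than C7-C1.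

One charge remains to ask about: that of C1, the reacting atom joined to the methylene. The calculation places a charge of 0.15 e on C1 at the transition state of the fluoro member and a charge of 0.16 e on C1 at the transition state of the pentafluorophenyl member. The remaining structures carry a charge of 0.17 e on C1 at the transition state of the 3-pyridyl member and a charge of 0.17 e on C1 at the transition state of the 2-furyl member.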